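The two lactones differ at one atom. In `O=[C:1]1[CH2:9][CH:3]=[CH:7][CH2:2][O:4]1` C3 carries hydrogen, and in `O=[C:1]1[CH2:9][C:3](c2cc(F)cc(F)c2)=[CH:7][CH2:2][O:4]1` it carries a 3,5-difluorophenyl group. Each molecule is built on a six-membered ring. C3 is an alkene carbon, joined to C7 by the double bond and to C9 by a single bond. Both lactones lose carbon dioxide and open to a diene: C9-C1 and C2-O4 break, O4-C1, C9-C3 and C7-C2 rise to double bonds, and C3-C7 drops to a single bond. The varied group therefore stands directly on an atom whose two bonds in the ring both change, and C9, which gives up its bond to C1, is its immediate neighbour.

The forecaster reasoned that an aryl group on C3 would stabilize the delocalized transition state more than the localized reactant. It judged that the two meta fluorines would slightly blunt the donating power of the ring, and that this fine-tuning would matter less than the presence of the ring itself. The forecaster expected the 3,5-difluorophenyl member to have the lower barrier, and it guessed a size for the gap.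

Barriers are counted from the reactant at its lowest located minimum; unless something else is named they are given in electronic energy, in the gas phase, at ωB97M-V/def2-TZVP//B3LYP-D3(BJ)/def2-SVP. The blind forecast that the 3,5-difluorophenyl member would have the lower barrier holds: the barrier in electronic energy above the reactant at its lowest located minimum at ωB97M-V/def2-TZVP//B3LYP-D3(BJ)/def2-SVP in the gas phase for the hydrogen member, 45.4 kcal/mol, is higher than that for the 3,5-difluorophenyl member, 43.2 kcal/mol. On the size of the gap, the blind forecast of 2.0 kcal/mol for the gap by which the 3,5-difluorophenyl member would lie below the other, both barriers taken in electronic energy above the reactant at its lowest located minimum at ωB97M-V/def2-TZVP//B3LYP-D3(BJ)/def2-SVP in the gas phase, came out 0.2 kcal/mol too small, which counts as a hit. The barrier in electronic energy above the reactant at its lowest located minimum at ωB97M-V/def2-TZVP//B3LYP-D3(BJ)/def2-SVP in the gas phase of the 3,5-difluorophenyl member lies 2.2 kcal/mol below that of the hydrogen member.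

The two transition states can now be read bond by bond. By bond order is meant the Wiberg bond order in the IAO basis, by charge the IAO charge, at B3LYP-D3(BJ)/def2-SVP. The bond to ask about now is C9-C1, whose carbon C9 is joined to the substituted C3. The share of its change in bond order that C9-C1 has made at the transition state of the hydrogen member, 38%, is larger than that at the transition state of the 3,5-difluorophenyl member, 31%. The other breaking bond is C2-O4, at the opposite side of the ring. C2-O4 is further along than C9-C1 at the transition state of the hydrogen member, and at the transition state of the 3,5-difluorophenyl member, C2-O4 is further along than C9-C1. For the remaining quantities at the saddle point, the two members are about the same in the share of its change in bond order that C2-O4 has made, the charge on C9, the charge on C2, the charge on O4 and the charge on C1, all at the transition state. Along the path as a whole, the transition state is central in both members.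

Now the end of the step. The reaction energy in electronic energy between the separate, relaxed molecules of the two sides at ωB97M-V/def2-TZVP//B3LYP-D3(BJ)/def2-SVP in the gas phase for the hydrogen member, 1.0 kcal/mol, is lower than that for the 3,5-difluorophenyl member, 2.4 kcal/mol. Finally, the barrier in electronic energy above the reactant at its lowest located minimum at B3LYP-D3(BJ)/def2-SVP in the gas phase for the hydrogen member, 40.3 kcal/mol, is higher than that for the 3,5-difluorophenyl member, 37.8 kcal/mol.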